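The azide `CC[N:1]=[N+:7]=[N-:3]` carries its ethyl group on N1; N7 is the central nitrogen, with a formal positive charge, and N3 is the terminal nitrogen, with a formal negative charge and no substituent. The alkene `CC(C)/[CH:8]=[CH:5]/C` has a trans double bond between C5 and C8: C5 bears a methyl group, C8 bears an isopropyl group, and each of these two carbons keeps one hydrogen. The nitrogen ends N1 and N3 must bond to the two alkene carbons, and there are two ways of pairing them. On path 1, `CC[N:1]=[N+:7]=[N-:3].CC(C)/[CH:8]=[CH:5]/C>>CC[N:1]1[N:7]=[N:3][C@H:8](C(C)C)[C@H:5]1C`, N1-C5 and N3-C8 form, which joins the ethyl-bearing nitrogen to the methyl-bearing carbon and the bare nitrogen to the isopropyl-bearing carbon. On path 2, `CC[N:1]=[N+:7]=[N-:3].CC(C)/[CH:8]=[CH:5]/C>>CC[N:1]1[N:7]=[N:3][C@H:5](C)[C@H:8]1C(C)C`, the pairing is reversed: N1-C8 and N3-C5 form, and the ethyl-bearing nitrogen is joined to the isopropyl-bearing carbon. Both routes make two new bonds and lead to a five-membered ring of three nitrogen atoms and two carbon atoms, `CC[N:1]1[N:7]=[N:3][C@H:8](C(C)C)[C@H:5]1C` on path 1 and `CC[N:1]1[N:7]=[N:3][C@H:5](C)[C@H:8]1C(C)C` on path 2. On either path C5-C8 drops to a single bond, and N1-N7 drops to a single bond as well. The two paths differ in regiochemistry alone.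

From the structures one would expect the two alkene carbons to be electronically nearly equivalent, since each should carry one simple alkyl group with nothing polarizing in conjugation. The forecaster reasoned that the choice would then rest on how the groups meet in the forming bonds. The ethyl group on N1 was thought to sit close to whatever substituent stood on the carbon under attack. Path 1 should pair that nitrogen with the methyl-bearing carbon and leave the isopropyl group to the bare terminal nitrogen. On path 2 the ethyl group would lie next to the branched isopropyl group, which should bring a penalty in a compact transition structure. The forecaster expected that path 1 would have the lower barrier.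

The setting, unless another is named: electronic energy, ωB97M-V/def2-TZVP//B3LYP-D3(BJ)/def2-SVP, the gas phase, with a barrier measured from the separated molecules. The blind forecast that path 1 would have the lower barrier does not hold: the barrier in electronic energy above the separated molecules at ωB97M-V/def2-TZVP//B3LYP-D3(BJ)/def2-SVP in the gas phase on path 1, 21.6 kcal/mol, and that on path 2, 20.7 kcal/mol, are about the same.

What do the two saddle points behind these barriers look like? At each of them the reacting atoms form a ring of five atoms. The distances of the two forming bonds come next, path by path. Path 1 shows 2.17 Å for N1-C5 and 2.17 Å for N3-C8 at the transition state of path 1. N1-C5 at the transition state of path 1, 2.17 Å, and N3-C8, 2.17 Å, are about the same. Path 2 shows 2.17 Å for N1-C8 and 2.14 Å for N3-C5 at the transition state of path 2.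

Distances alone leave open how much of each new bond already exists, and a second measure takes that up. For this measure, by bond order is meant the Wiberg bond order in the IAO basis, at B3LYP-D3(BJ)/def2-SVP. N1-C5 has covered 31% of the way to its product bond order at the transition state of path 1, and N3-C8 has covered 36% of the way to its product bond order. N1-C8 has covered 31% of the way to its product bond order at the transition state of path 2, and N3-C5 has covered 37% of the way to its product bond order. The transition state is early in both paths.

Now the two heights can be set side by side: the barrier in electronic energy above the separated molecules at ωB97M-V/def2-TZVP//B3LYP-D3(BJ)/def2-SVP in the gas phase of path 2 and that of path 1 lie 0.9 kcal/mol apart, which counts as about the same. Path 2 and path 1 lie too close to name a winner.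

The two products hold the same ring and the same groups, with the methyl and isopropyl groups on swapped ring carbons. For these two products, the reaction energy in electronic energy between the separate, relaxed molecules of the two sides at ωB97M-V/def2-TZVP//B3LYP-D3(BJ)/def2-SVP in the gas phase on path 1, -32.9 kcal/mol, and that on path 2, -32.5 kcal/mol, are about the same. As a second reading of the barriers, the barrier in electronic energy above the separated molecules at B3LYP-D3(BJ)/def2-SVP in the gas phase on path 1, 14.9 kcal/mol, and that on path 2, 14.1 kcal/mol, are about the same.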